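A: How high is the barrier when this ring leaves its chair?

B: Look first at the drawing, `n1c(nc(-n2c(ncc2)C)c([N+]([O-])=O)c1C)N[CH2:3][C@@H:1]1[O:5][CH2:6][CH2:7][CH2:2][C@H:8]1[CH3:4]`. The atoms that move are C1-C8-C2-C7-C6-O5, with O5 bonded back to C1. No bond forms or breaks: this is a tetrahydropyran ring moving out of its chair. C1 carries the methylene C3, which leads through an amine nitrogen to a pyrimidine ring bearing a nitro group, a methyl group and a methylimidazole ring, and C8 carries the methyl C4. OrbMol v2 (a neural network potential) yielded energies and coordinates.

A: Where does the ring start, and where does it go?

B: The chair is the one in which C3 on C1 is equatorial and C4 on C8 is equatorial. From the chair the ring moves to a twist-boat.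

A: Give me the forecast first, the one made from the drawing alone.

B: The forecaster saw no axial contacts to relieve in the starting chair, and reasoned that leaving it would cost the full price of the ring's own strain. The path was pictured running through a half-chair-like region, with several ring bonds forced towards eclipsing. Torsions around O5 were judged cheaper to eclipse, but the short carbon-oxygen bonds also tightened the ring, and the forecaster therefore placed the barrier near that of the plain carbocycle. The trans pair C3 and C4, gauche in the chair, was thought able to stay roughly pseudo-equatorial in the twist-boat, while the shifting torsion about C1-C8 would add a little to both the barrier and the end energy. The pyrimidine and imidazole lay far out on the arm and were taken for spectators, and any weak contact between the amine hydrogen and O5 was expected to cancel between the forms. The forecaster concluded that the twist-boat would sit well above the chair, with the barrier somewhat beyond it.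

A: What did the calculation find?

B: Gas-phase electronic energy is meant, counted from the first minimum. The step climbs over an 8.2 kcal/mol barrier. The path began from a single initial conformer. The step ends 3.6 kcal/mol above its start. The same step carries a return barrier of 4.6 kcal/mol. In the chair the ring's puckering amplitude is 0.56 Å, at the saddle point 0.56 Å, in the twist-boat 0.77 Å.

A: What stands behind those energies?

B: The potential imitates ωB97M-V/def2-TZVPD.

A: How did the forecast do?

B: For the barrier the forecast was 11.2 kcal/mol, 3.0 kcal/mol too high. The guess for end minus start, 6.2 kcal/mol, proved 2.6 kcal/mol too high.

A: How far does the path run?

B: The opposite chair lies beyond this step and was not computed.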